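`[O-][N@@H+:7](C[C:9](O)=[O:1])[OH:6]`

Student: From the two drawings alone, how high a barrier and what kind of transition state do you get when both hydrogens change places in this molecule?

Tutor: Let me begin with a forecaster who saw only the structures. The forecaster reasoned that the nitro group of the product is a very stable arrangement, so the step should release energy. Against that pull the forecaster pictured two difficulties. It reasoned that the carbon of a carboxylic acid should be a poor taker of a hydride-like hydrogen. It also reasoned that H7 would have to reach C9 past the methylene carbon in a tight four-centre arrangement. The forecaster concluded that the barrier would be high, and that the release of energy would temper it somewhat. The forecaster thought that the transfer of H6 between the two oxygens should be the more advanced of the two transfers. It expected O1-H6 to be short at the transition state, and it expected N7-H7 to be stretched but not yet broken. Weighing the energy release against the demanding migration, the forecaster judged that the transition state would be central.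

Now read the drawings yourself. The reactant is `[O-][N@@H+:7](C[C:9](O)=[O:1])[OH:6]` and the product is `[O-][N+:7](C[CH:9](O)[OH:1])=[O:6]`. N7 carries H7 and the hydroxyl oxygen O6, which carries H6. One methylene carbon separates N7 from the carboxyl carbon C9, which is doubly bonded to O1. Between the two drawings N7-H7 breaks and C9-H7 forms, while O6-H6 breaks and O1-H6 forms. N7-O6 rises to a double bond, and C9-O1 drops to a single bond. The reacting atoms form a ring of six at the saddle point.

The geometry of that ring comes next. The calculation gives lengths of 1.44 Å for C9-H7 and 1.62 Å for O1-H6 and 1.67 Å for N7-H7 and 1.02 Å for O6-H6 at the transition state. To judge how much each bond has changed we need a convention: charges are IAO charges and bond orders are Wiberg bond orders in the IAO basis, at B3LYP-D3(BJ)/def2-SVP on the data set's geometries. For the hydrogen bound for carbon, N7-H7 stands at 67% of its change in bond order at the transition state, and C9-H7 stands at 50% of its change in bond order. For the hydrogen between the oxygens, O6-H6 stands at 19% of its change in bond order, and O1-H6 stands at 17% of its change in bond order. So the forecast that the transfer of H6 would be the more advanced of the two does not hold. Setting the two breaking bonds side by side, the bond order of O6-H6 at the transition state, 0.68, is larger than that of N7-H7, 0.28. The calculation puts a charge of -0.02 e on H7 at the transition state. Over the whole ring, on average the four forming and breaking bonds stand at 38% of their change in bond order, and the calculation gives a synchronicity of 0.65 at the transition state.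

Now the energies, with their convention: unless something else is named, an energy here is an electronic energy at B3LYP-D3/TZVP in the gas phase, and a barrier is counted from the reactant as the data set optimised it on its own. The saddle point and the energies, at B3LYP-D3/TZVP, come from the RGD1 data set, which assigned the saddle point to this reaction with a trained classifier and reports no path followed from it at a DFT level; ours, on the data set's geometries, are the bond orders and charges, at B3LYP-D3(BJ)/def2-SVP. For the forward climb the calculation gives a barrier in electronic energy at B3LYP-D3/TZVP in the gas phase (above the reactant as the data set optimised it on its own) that comes to 62.1 kcal/mol. Between the two sides it gives a reaction energy in electronic energy at B3LYP-D3/TZVP in the gas phase (between the molecules of the two sides, each as the data set optimised it on its own) that comes to -5.6 kcal/mol. For the way back it gives a reverse barrier of 67.7 kcal/mol in electronic energy at B3LYP-D3/TZVP in the gas phase (above the product as the data set optimised it on its own).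

That leaves the verdicts, item by item. On the barrier: the blind forecast of 40.0 kcal/mol for the barrier in electronic energy at B3LYP-D3/TZVP in the gas phase (above the reactant as the data set optimised it on its own) was 22.1 kcal/mol too low. On the oxygen-hydrogen contact: the blind forecast of 1.20 Å for O1-H6 at the transition state was 0.42 Å too short. On the nitrogen-hydrogen bond: the forecast of 1.35 Å for N7-H7 was 0.32 Å too short. On the position of the saddle point: the blind forecast that the transition state would be central does not hold: this is an early transition state.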